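At the reactant end of the path every bond stands as drawn on the left of the reaction: `CC(C)(C)[N+:4](=[CH2:8])[O-:1].N#CC[C:2]#[CH:7]>>CC(C)(C)[N:4]1[CH2:8][C:2](CC#N)=[CH:7][O:1]1`

As drawn, from left to right, this step is a 1,3-dipolar cycloaddition of a nitrone to an alkyne.

The nitrone is the left-hand molecule. N4 carries a tert-butyl group, a double bond to the methylene carbon C8 and a single bond to O1. N4 bears the formal positive charge and O1 the formal negative one. In the alkyne, a triple bond joins C2 to the terminal carbon C7, and C2 also carries a cyanomethyl group, a methylene linked to a cyano group.

Reading across to the right-hand side, two bonds form: C8-C2 and O1-C7. C8-N4 drops to a single bond and C2-C7 drops to a double bond. The formal charges on N4 and O1 are gone from the drawn product.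

The drawn product holds a ring of five atoms. It runs from O1 through N4, C8, C2 and C7 back to O1. The tert-butyl group stays on N4, the cyanomethyl group stays on C2, and the cyano group stands outside the ring.

Energies and bond orders come next, on these terms. The level is B3LYP-D3(BJ)/def2-SVP in the gas phase, the energies are given in electronic energy and a barrier is counted from the complex of the two partners, unless something else is named. Charges are IAO charges and bond orders are Wiberg bond orders in the IAO basis.

On the climb, what do C8-C2 and O1-C7 measure, and how high does the energy stand? Once 26% of the stretch of the path in which the bonds change lies behind, the electronic energy at B3LYP-D3(BJ)/def2-SVP in the gas phase has come to 12.1 kcal/mol above the complex of the two partners; C8-C2 measures 2.39 Å (bond order 0.17), O1-C7 measures 2.23 Å (0.19).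

Where on the path does the transition state lie, and how high does it stand? The transition state comes at 42% of the stretch of the path in which the bonds change. There the calculation gives a 14.9 kcal/mol barrier at B3LYP-D3(BJ)/def2-SVP in the gas phase, in electronic energy, above the complex of the two partners. Beside it stands an 18.2 kcal/mol barrier at ωB97M-V/def2-TZVP//B3LYP-D3(BJ)/def2-SVP in the gas phase, in electronic energy, above the complex of the two partners.

How far have the two forming bonds changed at the transition state? At the transition state the two forming bonds stand, on average, at 33% of their change in bond order; under 40% counts as early and over 60% as late, so it is early; the per cent of the stretch measures something else, the place on the way.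

The path runs in one stage. On the descent, what do C8-C2 and O1-C7 measure, and where does the energy stand? Once 50% of the stretch of the path in which the bonds change lies behind, the electronic energy at B3LYP-D3(BJ)/def2-SVP in the gas phase has come to 13.8 kcal/mol above the complex of the two partners; C8-C2 measures 2.06 Å (bond order 0.48), O1-C7 measures 1.99 Å (0.46). From the point at 50% of that stretch the energy has 56.3 kcal/mol yet to fall to the minimum at the product end of the path. The step comes with a reaction energy of -42.5 kcal/mol at B3LYP-D3(BJ)/def2-SVP in the gas phase, in electronic energy, between the minima at the two ends of the path.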